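The two partners in this case differ at each of their reacting ends. In the azide `Clc1ccccc1[N:1]=[N+:7]=[N-:2]`, N1 carries a phenyl ring with a chlorine atom on the ring carbon next to the one bonded to N1. N7 stands in the middle of the chain with the formal positive charge, and the terminal N2 holds the formal negative charge and bears no substituent. In the alkene `N#C[C:5](C#N)=[CH2:6]`, C5 carries two cyano groups, and C6 is a methylene end with two hydrogens. The reaction as drawn is `Clc1ccccc1[N:1]=[N+:7]=[N-:2].N#C[C:5](C#N)=[CH2:6]>>N#C[C:5]1(C#N)[N:2]=[N:7][N:1](c2ccccc2Cl)[CH2:6]1`.

The step drawn here, read from left to right, is a 1,3-dipolar cycloaddition of an azide to an alkene.

Two bonds form, N1-C6 and N2-C5. They run from the two ends of the azide chain to the two alkene carbons, and N7 takes part in neither of them. In the drawn product, N1 keeps its substituted phenyl ring and is joined to the methylene carbon C6, while N2 is joined to C5, which keeps both cyano groups. C6-C5 and N1-N7 each drop to a single bond. The product `N#CC1(C#N)CN(c2ccccc2Cl)N=N1` holds a five-membered ring made up of three nitrogen atoms in a row and two carbon atoms, with the chlorine-bearing phenyl ring outside it.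

Left open by the drawing are the height of the climb, the place of the transition state along the path, and the state of N1-C6 and N2-C5 at points on that path. Two conventions apply to what comes next. Here the level is B3LYP-D3(BJ)/def2-SVP in the gas phase, energies are told in electronic energy and a barrier is measured from the complex of the two partners, save where something else is named. By bond order is meant the Wiberg bond order in the IAO basis.

In the calculation, the pairs to watch are N1 with C6 and N2 with C5: once 2% of the stretch of the path in which the bonds change lies behind, the electronic energy at B3LYP-D3(BJ)/def2-SVP in the gas phase has come to 5.3 kcal/mol above the complex of the two partners; N1-C6 measures 2.42 Å (bond order 0.09), N2-C5 measures 2.79 Å (0.03).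

How high is the barrier on this path? The calculation gives a barrier of 15.6 kcal/mol at B3LYP-D3(BJ)/def2-SVP in the gas phase, in electronic energy, above the complex of the two partners. Beside it stands a barrier of 17.4 kcal/mol at ωB97M-V/def2-TZVP//B3LYP-D3(BJ)/def2-SVP in the gas phase, in electronic energy, above the complex of the two partners.

Where does the transition state lie? The transition state lies at 44% of the stretch of the path in which the bonds change. How is it to be classed, early or late? Early or late is judged here by the bond orders: on average the two forming bonds have come 37% of their way at the transition state (early under 40%, late over 60%), which makes it early; the place on the way, in per cent of the stretch, is a second measure. Along the path the bonds change in one stage.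

The bonds N1-C6 and N2-C5 are the ones to read again: once 74% of the stretch of the path in which the bonds change lies behind, the electronic energy at B3LYP-D3(BJ)/def2-SVP in the gas phase has come to 5.2 kcal/mol above the complex of the two partners; N1-C6 measures 1.56 Å (bond order 0.86), N2-C5 measures 2.05 Å (0.55). From the point at 74% of that stretch the energy has 13.6 kcal/mol yet to fall to the minimum at the product end of the path. The step as a whole has a reaction energy of -8.4 kcal/mol at B3LYP-D3(BJ)/def2-SVP in the gas phase, in electronic energy, between the minima at the two ends of the path. B3LYP-D3(BJ)/def2-SVP puts this step's reaction energy too high: on the same geometries ωB97M-V/def2-TZVP gives -16.2 kcal/mol.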